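The reactant `[H]/[N:4]=[C:2](\N)N[NH:7][CH:1]=O` is an open chain. Its centre is the carbon C2, which carries three nitrogen atoms: the imine nitrogen N4 with its hydrogen, a free amino group, and an unlabelled chain nitrogen that leads on to N7. N7 in turn bears the formyl group, whose carbon is C1. In the product `N[C:2]1([NH:4][CH:1]=O)N[NH:7]1` the formyl group sits on N4, and C2, N7 and the unlabelled chain nitrogen make up a ring of three atoms. Written with labels the step is `[H]/[N:4]=[C:2](\N)N[NH:7][CH:1]=O>>N[C:2]1([NH:4][CH:1]=O)N[NH:7]1`. The bond N7-C2 forms, the bond C1-N4 forms, and the bond N7-C1 breaks. The double bond C2-N4 drops to a single bond. At the transition state the reacting atoms form a ring of four atoms.

A forecaster who saw only the structures reasoned forward from what each group would do. It reasoned that the lone pair on the imine nitrogen could reach the formyl carbon readily, so this attack should open the sequence. The forecaster thought that the old bond between the formyl carbon and the hydrazine nitrogen would lengthen only once the carbonyl carbon had become pyramidal. Ring closure was expected to be the hardest part, because the central carbon would have to give up its planar, delocalised arrangement for a place in a small ring. The forecaster concluded that the saddle point should therefore be late. It also expected a path in two stages under one saddle point, with acyl transfer preceding ring closure. With conjugation given up, a small ring built and an amide bond cut unassisted, the forecaster expected a very high barrier.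

Two conventions are needed for following the path. On the energies, the level is B3LYP-D3(BJ)/def2-SVP in the gas phase and the energies are given in electronic energy, unless something else is named; a barrier is counted from the minimum at the reactant end of the path. On the electronic descriptors, the bond orders are of Wiberg's kind, in the IAO basis and the charges are IAO charges.

Where along the path does the energy peak, and where do the three bonds stand there? At the top of the profile, 64% into the stretch of the path in which the bonds change, the electronic energy at B3LYP-D3(BJ)/def2-SVP in the gas phase stands at 64.6 kcal/mol above the minimum at the reactant end of the path; N7-C2 is 1.96 Å long (bond order 0.27), C1-N4 is 1.51 Å long (0.85), N7-C1 is 2.06 Å long (0.36). As to position: the blind forecast that the transition state would be late does not hold: judged by how far the bond changes have come, the transition state is central.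

What remains is the product end, where the three-membered ring and the transferred formyl group are the things to inspect. Here, 99% into the stretch of the path in which the bonds change, the electronic energy at B3LYP-D3(BJ)/def2-SVP in the gas phase stands at 36.2 kcal/mol above the minimum at the reactant end of the path; N7-C2 is 1.47 Å long (bond order 0.89), C1-N4 is 1.40 Å long (1.08), N7-C1 is 2.50 Å long (0.03).

The next question is whether the bond changes come in sequence. For the ring-closing bond set against the acyl-accepting bond, along the path N7-C2 lags behind C1-N4. The same holds against the bond that breaks: along the path N7-C2 lags behind N7-C1. The blind forecast that the path would run in two stages does not hold: along the path the bonds change in one stage. Concerning the two bonds at the formyl carbon, the forecast that C1-N4 would change before N7-C1 along the path has the numbers leaning in its favour: they put C1-N4 ahead, though not by enough on every measure for a firm call.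

How high is the climb? The path's own level yields a barrier in electronic energy above the minimum at the reactant end of the path at B3LYP-D3(BJ)/def2-SVP in the gas phase that comes to 64.6 kcal/mol. A single-point refinement on the same geometries gives a barrier in electronic energy above the minimum at the reactant end of the path at ωB97M-V/def2-TZVP//B3LYP-D3(BJ)/def2-SVP in the gas phase that comes to 63.6 kcal/mol. Regarding the height, the blind forecast of 55.0 kcal/mol for the barrier in electronic energy above the minimum at the reactant end of the path at B3LYP-D3(BJ)/def2-SVP in the gas phase was 9.6 kcal/mol too low.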